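`N[NH:4][O:2][CH:5]=O`

Four atoms make the ring where everything happens: N4, H4, C5 and O2, closed at the saddle point. I start there and read outward.

The reactant is `N[NH:4][O:2][CH:5]=O`. N4 carries H4 and is joined to O2. O2 is joined to C5, the formyl carbon. That is my chain: H4, N4, O2, C5.

Now the products, `O=[CH2:5]` and `N[N:4]=[O:2]`. H4 ends up on C5. I commit to that: N4-H4 breaks, C5-H4 forms. The two fragments part, and C5-O2 breaks. What stays between the fragments' old neighbours is N4-O2, which rises to a double bond. Two bonds break, one forms. Good. The whole step is `N[NH:4][O:2][CH:5]=O>>O=[CH2:5].N[N:4]=[O:2]`.

I need energies now, and a convention for them. Here energies are given in electronic energy at B3LYP-D3(BJ)/def2-SVP in the gas phase, unless something else is named, and a barrier is counted from the minimum at the reactant end of the path.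

How high is the saddle point above the reactant minimum? On its own geometries the calculation finds a barrier in electronic energy above the minimum at the reactant end of the path at B3LYP-D3(BJ)/def2-SVP in the gas phase that comes to 69.5 kcal/mol. And where does the product end lie? I note a 13.4 kcal/mol reaction energy in electronic energy between the minima at the two ends of the path at B3LYP-D3(BJ)/def2-SVP in the gas phase.

Next question: what do other levels make of the same structures, taken as single points? I go through them one by one.

I begin with the level that leaves out the dispersion term. It yields a barrier in electronic energy above the minimum at the reactant end of the path at B3LYP/def2-SVP//B3LYP-D3(BJ)/def2-SVP in the gas phase that comes to 69.8 kcal/mol. As for the shift, set against B3LYP-D3(BJ)/def2-SVP, B3LYP/def2-SVP//B3LYP-D3(BJ)/def2-SVP moves the barrier, counted from the minimum at the reactant end of the path, by 0.3 kcal/mol, which counts as about the same, both in electronic energy in the gas phase. Its product end stands at a 12.7 kcal/mol reaction energy in electronic energy between the minima at the two ends of the path at B3LYP/def2-SVP//B3LYP-D3(BJ)/def2-SVP in the gas phase.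

On to the next name. I get a barrier in electronic energy above the minimum at the reactant end of the path at M06-2X/def2-TZVP//B3LYP-D3(BJ)/def2-SVP in the gas phase that comes to 73.4 kcal/mol. Against my starting number, set against B3LYP-D3(BJ)/def2-SVP, M06-2X/def2-TZVP//B3LYP-D3(BJ)/def2-SVP raises the barrier, counted from the minimum at the reactant end of the path, by 3.9 kcal/mol, both in electronic energy in the gas phase. For the two ends of the path there is a 17.4 kcal/mol reaction energy in electronic energy between the minima at the two ends of the path at M06-2X/def2-TZVP//B3LYP-D3(BJ)/def2-SVP in the gas phase.

One level is left. Here the single points return a barrier in electronic energy above the minimum at the reactant end of the path at ωB97M-V/def2-TZVP//B3LYP-D3(BJ)/def2-SVP in the gas phase that comes to 72.7 kcal/mol. Beside it goes a 15.9 kcal/mol reaction energy in electronic energy between the minima at the two ends of the path at ωB97M-V/def2-TZVP//B3LYP-D3(BJ)/def2-SVP in the gas phase. What is the shift this time? I write it down: set against B3LYP-D3(BJ)/def2-SVP, ωB97M-V/def2-TZVP//B3LYP-D3(BJ)/def2-SVP raises the barrier, counted from the minimum at the reactant end of the path, by 3.2 kcal/mol, both in electronic energy in the gas phase.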